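Groups first, in `CO[c:6]1[cH:5][cH:8]o[cH:1]1.FC(F)(F)[CH:2]=[O:3]>>CO[C:6]1=[CH:5][C@H:8]2O[C@@H:1]1[C@H:2](C(F)(F)F)[O:3]2`: the methoxy group sits on C6, directly bonded to the reacting carbon C1, and the ring carbon C5 links C6 to the other reacting carbon, C8. C1 and C8 flank the furan oxygen, and each carries one hydrogen.

The step drawn here, read from left to right, is a hetero-Diels-Alder reaction of a diene with a heterodienophile.

The diene is the methoxy-substituted furan `CO[c:6]1[cH:5][cH:8]o[cH:1]1`, running C1, C6, C5, C8. The heterodienophile is trifluoroacetaldehyde `[O:3]=[CH:2]C(F)(F)F`, whose carbonyl carbon C2 carries the trifluoromethyl group and one hydrogen. Note the pairing: C1, beside the methoxy-bearing C6, takes the carbonyl carbon, and C8 takes the carbonyl oxygen. C1-C2 forms and C8-O3 forms. C2-O3 drops to a single bond, C1-C6 and C5-C8 each drop to a single bond, and C6-C5 rises to a double bond. In the product `CO[C:6]1=[CH:5][C@@H:8]2[O:3][C@@H:2](C(F)(F)F)[C@H:1]1O2` the furan oxygen bridges C1 and C8, C8 bears two oxygens and a hydrogen, and C1 bears C2 and a hydrogen.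

One level throughout, B3LYP-D3(BJ)/def2-SVP, gas phase, geometries and harmonic frequencies included; in this class two molecules meet at the saddle point; each barrier is taken from the separated molecules. The energy that vibrations keep at absolute zero, the zero-point energy, differs between starting point and saddle point: that difference is added to the electronic barrier. With zero-point energy the barrier of this step reads 9.7 kcal/mol, in electronic energy 7.8 kcal/mol: they differ by the correction, +1.9 kcal/mol. In the 630 steps counted for this class the median correction is +2.0 kcal/mol, four in five from +1.4 kcal/mol to +2.5 kcal/mol; this step's correction lies inside that range. For a further step of the class: its electronic barrier plus 2.0 kcal/mol, margin 0.6 kcal/mol: enough in at least four of five counted steps. Applied here the rule yields 9.8 kcal/mol, the calculation 9.7 kcal/mol; that leaves 0.1 kcal/mol, which is inside the margin. This step's numbers are for its exo transition state, which lies above the endo one.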